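`C/[C:4](c1ccc(Cl)cc1)=[S+:7]\[O-:1].C[C:8]#[C:6]Br`

On the drawn structures, C4 carries a methyl group and a chlorophenyl group and is doubly bonded to S7, which in turn carries O1, while in the alkyne C8 carries a methyl group and C6 a bromine atom: `C/[C:4](c1ccc(Cl)cc1)=[S+:7]\[O-:1].C[C:8]#[C:6]Br>>C[C@@:4]1(c2ccc(Cl)cc2)[S:7][O:1][C:6](Br)=[C:8]1C`. As drawn, from left to right, this step is a 1,3-dipolar cycloaddition of a sulfine (a thiocarbonyl oxide) to an alkyne. Partner A is `C/[C:4](=[S+:7]\[O-:1])c1ccc(Cl)cc1`, which bears O1, C4 and S7, and partner B is `C[C:8]#[C:6]Br`, which bears C6 and C8. The drawing fixes which bonds have to change. C4-C8 and O1-C6 form, and a five-membered ring closes through S7. C4-S7 drops to a single bond and C8-C6 drops to a double bond. C4 ends up as a stereocentre with four different neighbours. A reader holding only these drawings can already ask how high the barrier is, how long the two new contacts are at the transition state, and how far each has come there.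

The forecaster reasoned that the dipole was not a strong one and that the alkyne was only modestly activated, and it expected a real barrier from that. The forecaster reasoned that approach of C8 to C4 would be hindered by the groups on both carbons, and it expected C4-C8 to lag. The forecaster judged O1 to be the nucleophilic end of the dipole and the bromine-bearing C6 to be the alkyne carbon most receptive to attack. It expected O1-C6 to be the more developed bond at the transition state and C4-C8 to be the longer one.

The distances come first. The optimised saddle point has a single imaginary frequency of 410i cm-1 and shows C4-C8 at 2.33 Å and O1-C6 at 2.10 Å at the transition state. The forecast of 2.35 Å for C4-C8 was 0.02 Å too long, which counts as a hit. Turning to the oxygen end, the forecast of 2.05 Å for O1-C6 was 0.05 Å too short, which counts as a hit. For scale, the path ends with a C4-C8 distance of 1.53 Å at the product end of the path and an O1-C6 distance of 1.35 Å.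

Distances alone leave open how far each bond has come, and for that question bond orders serve. By bond order is meant the Wiberg bond order in the IAO basis, by charge the IAO charge, at B3LYP-D3(BJ)/def2-SVP. The bond order of C4-C8 at the transition state, 0.28, and that of O1-C6, 0.30, are about the same. C4-C8 stands at 29% of its change in bond order at the transition state, and O1-C6 stands at 28% of its change in bond order. The blind forecast that O1-C6 would be further along than C4-C8 at the transition state stays open: the calculation does not settle it. Of the bonds present in the reactants, the calculation has C8-C6 with a bond order of 2.40 at the transition state, C4-S7 with a bond order of 1.25 and S7-O1 with a bond order of 1.14. The two forming bonds have made 28% of their change in bond order on average. This is an early transition state, and the path has a single stage.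

Which pair of frontier orbitals lies closest across the two partners? The gap from the HOMO of partner B to the LUMO of partner A at B3LYP-D3(BJ)/def2-SVP, 4.4 eV, is smaller than the gap from the HOMO of partner A to the LUMO of partner B at B3LYP-D3(BJ)/def2-SVP, 6.5 eV. How much charge has passed between them at this point? The calculation has a net charge of 0.00 e on partner A at the transition state and a net charge of 0.00 e on partner B at the transition state.

That leaves the energy. The level is B3LYP-D3(BJ)/def2-TZVP//B3LYP-D3(BJ)/def2-SVP in the gas phase and the energies are given in electronic energy, unless something else is named; a barrier is counted from the separated molecules. The calculation arrives at a barrier of 20.9 kcal/mol in electronic energy above the separated molecules at B3LYP-D3(BJ)/def2-TZVP//B3LYP-D3(BJ)/def2-SVP in the gas phase. The blind forecast of 21.0 kcal/mol for the barrier in electronic energy above the separated molecules at B3LYP-D3(BJ)/def2-TZVP//B3LYP-D3(BJ)/def2-SVP in the gas phase was 0.1 kcal/mol too high, which counts as a hit. On the cost of bending the two partners into shape, the 12.2 kcal/mol of electronic energy to distort partner A, the 13.5 kcal/mol of electronic energy to distort partner B and the electronic interaction energy of -11.8 kcal/mol between them add up to the barrier of 13.9 kcal/mol in electronic energy above the separated molecules at B3LYP-D3(BJ)/def2-SVP in the gas phase. The step ends at `CC1=C(Br)OS[C@@]1(C)c1ccc(Cl)cc1`, with a reaction energy in electronic energy between the separate, relaxed molecules of the two sides at B3LYP-D3(BJ)/def2-TZVP//B3LYP-D3(BJ)/def2-SVP in the gas phase that comes to -42.0 kcal/mol.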